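Look at the bonds you have to make and break in `O=C1CC[N+:1](=[CH2:5])[N-:2]1.FC(F)(F)c1ccc([C:9]#[CH:4])cc1>>O=C1CC[N:1]2[CH2:5][C:9](c3ccc(C(F)(F)F)cc3)=[CH:4][N:2]12`: C5-C9 and N2-C4 are the two new bonds, while C5-N1 drops to a single bond and C9-C4 drops from a triple to a double bond.

As drawn, from left to right, this step is a 1,3-dipolar cycloaddition of an azomethine imine to an alkyne.

What does the ring molecule bring? It is a five-membered ring of two nitrogens and three carbons. N1 and N2 are bonded to each other, N2 is bonded to a carbonyl carbon, and two methylene carbons lead from that carbonyl carbon back to N1. N1 carries the positive formal charge and the double bond to the exocyclic methylene carbon C5, and N2 carries the negative formal charge.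

And the other molecule? It is a terminal alkyne. C4 bears one hydrogen, and C9 bears a benzene ring with a trifluoromethyl group at the position opposite the alkyne.

Which ends meet? You join the aryl-bearing C9 to the methylene carbon C5, and the hydrogen-bearing C4 to the negatively charged N2.

What is new in the product? It is neutral at every atom, and it has a second five-membered ring, made of N1, C5, C9, C4 and N2, which shares both nitrogens with the old ring. C5 is now a methylene group between N1 and C9, C9 bears the aryl ring, and C4 bears its hydrogen and the bond to N2.

Electronic energies in the gas phase, barriers from the separated molecules; both levels on geometries from B3LYP-D3(BJ)/def2-SVP. 6.0 kcal/mol at B3LYP-D3(BJ)/def2-SVP, 10.1 kcal/mol at B3LYP-D3(BJ)/def2-TZVP: this step's barrier moves by +4.1 kcal/mol between the two. Eight of ten of the 54 steps of its class computed alike show a move between +2.9 kcal/mol and +4.3 kcal/mol, with a median of +3.3 kcal/mol: this step lies inside that span. What carries over to a next step computed alike is the barrier at B3LYP-D3(BJ)/def2-SVP plus the class's median, with an allowance of 1.0 kcal/mol, as an estimate of the barrier at B3LYP-D3(BJ)/def2-TZVP: eight of ten or more of the counted steps lay inside. Taken as it is, this step's barrier at B3LYP-D3(BJ)/def2-SVP misses the one at B3LYP-D3(BJ)/def2-TZVP by 4.1 kcal/mol; adding the median gives 9.3 kcal/mol and leaves 0.8 kcal/mol: within the allowance. This step is not among the 54 steps counted.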